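The bonds to track are those that change across `COC[C@@H:5]1[CH:7]=[CH:6][CH2:8][S@@:4](=O)[O:1]1>>COC/[CH:5]=[CH:7]/[CH:6]=[CH2:8].O=[S:4]=[O:1]`: C8-S4 and C5-O1 have to be broken, and no pair of atoms that starts apart ends up joined. On the left stands the sultine `COC[C@@H]1C=CC[S@@](=O)O1`, and on the right stand the diene `C=C/C=C/COC` and sulfur dioxide `O=S=O`. As drawn, from left to right, this step is a retro-hetero-Diels-Alder loss of sulfur dioxide from a sultine to a diene.

Walk along the ring of the sultine and you count six members: O1, C5, C7, C6, C8 and S4, with S4 bonded back to O1. S4 is the ring sulfur. It holds O1 and C8 in the ring and carries a second oxygen outside the ring, drawn doubly bonded. O1 is a ring oxygen with two single bonds, one to S4 and one to C5. C5 is a ring carbon with one hydrogen and a methoxymethyl side chain, the one substituent on the ring carbons. C8 is a plain methylene with two hydrogens, set between S4 and C6. C6 and C7 are the alkene carbons of the ring, each with one hydrogen, and they are joined by a double bond. C7 sits next to C5, and C6 sits next to C8. Both C5 and S4 are drawn as stereocentres.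

Now take the ring apart. When C8-S4 breaks, C8 stays on C6, and C8-C6 rises to a double bond. When C5-O1 breaks, C5 stays on C7, and C7-C5 rises to a double bond. The ring double bond goes in the same step: C6-C7 drops to a single bond and becomes the middle bond of the diene. O1 stays on S4, and O1-S4 rises to a double bond, which leaves S4 holding two oxygens as sulfur dioxide. The four carbons C5, C7, C6 and C8 end up as an open chain, with C8 as its methylene end and C5 as the end carrying the methoxymethyl group. The double bond C7-C5 is drawn trans. On the right neither C5 nor S4 is a stereocentre. At the saddle point the reacting atoms form a ring of six atoms, and the calculation labels this shape exo.

At B3LYP-D3(BJ)/def2-SVP in the gas phase: electronic energies, counted from the minimum at the reactant end of the path; a bond's progress is the share made of its change in Wiberg bond order between the path's two ends. This step's barrier is 16.3 kcal/mol and its reaction energy +5.7 kcal/mol. The saddle point in numbers: C8-S4 2.30 Å (bond order 0.42) and C5-O1 1.99 Å (bond order 0.37). On the mean the two breaking bonds have come 55% of their way at the saddle point; the 276 steps of its class computed alike show a median of 55%, eight of ten between 53% and 57%: this step lies inside that span. Up to a reaction energy of +7.3 kcal/mol, their median, these steps make up the less uphill half, with saddle points at a median of 54%; the other half at 56%: in this class the bonds have come less far at the saddle points of the less uphill steps; this step is of the less uphill half. From class to class: of the 167 classes computed alike, the third whose median reaction energies are the most downhill (-107.9 kcal/mol to -35.0 kcal/mol) has its classes' saddle points at a median of 26%, the middle third 39%, the third at the uphill end (-7.8 kcal/mol to +38.4 kcal/mol) 51%; this step's class, at +7.3 kcal/mol, is of the last third; for related steps textbooks know this direction, the more downhill the earlier the saddle point, as the Hammond postulate. Eight of ten or more of the steps of this step's class keep within 2 points of its median; allow for as much on a next step of the class; less far the less uphill that next step is.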